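`C1CO[B:5]([CH2:8][CH:7]=[CH2:3])O1.FC(F)C[CH:6]=[O:1]`

C3-C6, B5-O1 and C8-B5 are the bonds to track in `C1CO[B:5]([CH2:8][CH:7]=[CH2:3])O1.FC(F)C[CH:6]=[O:1]>>FC(F)C[C@H:6]([CH2:3][CH:7]=[CH2:8])[O:1][B:5]1OCCO1`. As drawn, from left to right, this step is an allylboration of an aldehyde. Left side, molecule one: `[CH2:3]=[CH:7][CH2:8][B:5]1OCCO1`, a boronic ester. B5 sits in a five-membered ring with two oxygens and a two-carbon bridge, and its one link outside that ring goes to C8, the methylene end of the allyl group. Along that group the atoms run C8, C7, C3, with the double bond drawn between C7 and C3, and C3 is the terminal methylene. Left side, molecule two: `[O:1]=[CH:6]CC(F)F`, where C6 is the carbonyl carbon, O1 is its oxygen, and a methylene links C6 to a carbon bearing two fluorines. Right side: one molecule, `[CH2:8]=[CH:7][CH2:3][C@@H:6](CC(F)F)[O:1][B:5]1OCCO1`, a borate ester. New here: C3-C6, which joins the allyl group to the former carbonyl carbon, and B5-O1, which gives boron a third oxygen. Gone: C8-B5. Note that the allyl group is now attached through the opposite end from the one that held boron. C3-C7 drops to a single bond, C7-C8 rises to a double bond, and O1-C6 drops to a single bond. That leaves C8 as the terminal alkene carbon and O1 as the oxygen linking C6 to B5. C6 is drawn as a stereocentre with a defined configuration on the product side.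

Everything here is at B3LYP-D3(BJ)/def2-SVP in the gas phase, the geometries and harmonic frequencies too; for both reaction energies the reactant side's energy is taken off the product side's: a difference between the separate, relaxed molecules of the two sides; the class is one in which two molecules become one. For this step the calculation gives a reaction energy of -46.3 kcal/mol in electronic energy and of -41.9 kcal/mol with zero-point energy: its correction is +4.4 kcal/mol. Zero-point energy is what vibrations hold even at absolute zero; where two molecules join, part of their translation and rotation turns into new vibrations, which add to the product side's zero-point energy. Leaving the class aside and counting all 22,029 computed steps in which two molecules become one, none larger than 28 non-hydrogen atoms, the correction has a median of +4.5 kcal/mol, and four in five lie between +3.4 kcal/mol and +5.6 kcal/mol; for a step whose class is not counted, that gives: electronic reaction energy plus 4.5 kcal/mol, margin 1.1 kcal/mol. That count is mostly of cycloadditions, though, and a whole class of any kind can lie outside its margin. In this one class 98 steps are counted: median correction +4.0 kcal/mol, four fifths of them between +3.3 kcal/mol and +4.6 kcal/mol; this step lies inside that range. The class's rule gives a further step's reaction energy with zero-point energy as its electronic reaction energy plus 4.0 kcal/mol, give or take 0.7 kcal/mol, as far as that range reaches from the median; what the margin covers is the correction's spread, not the error of a reaction energy. Here the rule by the count of molecules yields -41.8 kcal/mol and the calculation -41.9 kcal/mol: a gap of 0.1 kcal/mol, inside that rule's margin of 1.1 kcal/mol. The class's rule, worked likewise: -46.3 kcal/mol plus 4.0 kcal/mol gives -42.3 kcal/mol, 0.4 kcal/mol from the computed -41.9 kcal/mol, inside the class's margin of 0.7 kcal/mol; the nearer estimate is the coarser one.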